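Student: What has to happen for `[H]/N=C/CNC=O` to become `O=C1NCCN1`, and how high is the hill between them?

Tutor: Begin with the drawing, `[H]/[N:2]=[CH:4]/CN[CH:9]=O>>O=[C:9]1NC[CH2:4][NH:2]1`. The reactant is an open chain. At one end sits an imine: N2 carries one hydrogen and is double-bonded to C4, which carries one hydrogen and a methylene group. That methylene group is bonded to an amide nitrogen, and the amide nitrogen is bonded to the formyl carbon C9. C9 holds a carbonyl oxygen and the hydrogen H9. In the product there is a five-membered ring in which C9 keeps its oxygen and sits between two nitrogen atoms, each bearing a hydrogen, while C4 has become a saturated ring carbon.

Set the two drawings side by side and the changes can be listed. C9-N2 forms, and this is the bond that closes the ring. C9-H9 breaks. C4-H9 forms. N2-C4 drops to a single bond. The four atoms C9, N2, C4 and H9 make up a four-membered ring of reacting atoms at the saddle point.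

What would one expect from the structures alone? A forecaster who saw no number reasoned that the hydrogen would have to move within a cramped arrangement of atoms, so that the barrier should be large. It reasoned that H9 would become hydridic enough to leave only once N2 had come close to C9. It thought that the unprotonated imine would make C4 a weak acceptor for the hydrogen, which should also keep the barrier up. The forecaster pictured C9-H9 as clearly stretched at the transition state, and it pictured C4-H9 as still long and only partly made. The forecaster concluded that the breaking bond to hydrogen should be further along than the forming one.

Now the picture at the saddle point. The calculation gives 1.37 Å for C9-H9 and 1.76 Å for C4-H9 and 1.60 Å for C9-N2 at the transition state. For scale, the calculation gives a C9-H9 distance of 1.11 Å in the reactant as the data set optimised it, and on the other side it gives a C4-H9 distance of 1.09 Å in the product as the data set optimised it and a C9-N2 distance of 1.38 Å. On the breaking bond: the blind forecast of 1.30 Å for C9-H9 at the transition state was 0.07 Å too short, which counts as a hit. On the forming bond to hydrogen: the forecast of 1.50 Å for C4-H9 was 0.26 Å too short.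

How far has each bond changed? A word on the measure: bond orders are Wiberg bond orders in the IAO basis and charges are IAO charges, at B3LYP-D3(BJ)/def2-SVP on the data set's geometries. On the ring-closing bond: C9-N2 has made 64% of its change in bond order at the transition state. On the two bonds to hydrogen: C9-H9 has made 42% of its change in bond order, and C4-H9 has made 25% of its change in bond order. Comparing the bonds at C9: at the transition state, C9-N2 is further along than C9-H9. Comparing the two new bonds: at the transition state, C4-H9 is less advanced than C9-N2. On the two bonds to H9: the blind forecast that C9-H9 would be further along than C4-H9 at the transition state has the numbers leaning in its favour: they put C9-H9 ahead, though not by enough on every measure for a firm call. The former double bond appears as N2-C4 with a bond order of 1.36 at the transition state. On the whole, on average the three forming and breaking bonds stand at 44% of their change in bond order, and this is a central transition state.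

What kind of hydrogen is H9 there? The calculation gives a charge of 0.07 e on H9 in the reactant as the data set optimised it, and at the saddle point it gives a charge of -0.10 e on H9 at the transition state beside a charge of 0.42 e on C9. The saddle point has a single imaginary frequency of 1380i cm-1.

Only now the energies, with their convention: what follows is electronic energy at ωB97X-D3/def2-TZVP in the gas phase wherever nothing else is named, with each barrier counted from the reactant as the data set optimised it. The data set of Grambow, Pattanaik and Green gives the geometries and the energies at ωB97X-D3/def2-TZVP; ours, on these geometries, are the bond orders, the charges and any energy named at B3LYP-D3(BJ)/def2-SVP; for the saddle point the set checked that the motion of the imaginary mode fits the bonds that change, and it reports no path followed down from it. The data set lists this step in the opposite direction: the side told here as the reactant is the one that it lists as the product, and the barrier told here is counted from the data set's own energies of the saddle point and of that side.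

For the climb the calculation gives a barrier in electronic energy at ωB97X-D3/def2-TZVP in the gas phase (above the reactant as the data set optimised it) that comes to 81.6 kcal/mol. On this height: the blind forecast of 52.0 kcal/mol for the barrier in electronic energy at ωB97X-D3/def2-TZVP in the gas phase (above the reactant as the data set optimised it) was 29.6 kcal/mol too low. A second functional on the same geometries gives a barrier in electronic energy at B3LYP-D3(BJ)/def2-SVP//ωB97X-D3/def2-TZVP in the gas phase (above the reactant as the data set optimised it) that comes to 80.2 kcal/mol. Comparing the two sides, the calculation gives a -26.3 kcal/mol reaction energy in electronic energy at ωB97X-D3/def2-TZVP in the gas phase (between the two sides as the data set optimised them). For the way back the calculation gives a 108.0 kcal/mol reverse barrier in electronic energy at ωB97X-D3/def2-TZVP in the gas phase (above the product as the data set optimised it).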